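`C[Si](C)(C)[N:4]=[N+:6]=[N-:2].C[C:7](C)=[CH2:8]`

The silicon of a trimethylsilyl group is bonded to N4, at one end of the three-nitrogen chain of the azide `C[Si](C)(C)[N:4]=[N+:6]=[N-:2]`. N6 stands in the middle of that chain with a formal plus charge, and N2 at the open end carries a formal minus charge and no substituent. In the alkene `C[C:7](C)=[CH2:8]`, two methyl groups sit on C7, and C8, at the other end of the double bond, is a methylene end with two hydrogens. The product `C[Si](C)(C)[N:4]1[N:6]=[N:2][CH2:8][C:7]1(C)C` is one molecule holding every atom of both.

The step drawn here, read from left to right, is a 1,3-dipolar cycloaddition of an azide to an alkene.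

Two bonds form. N4-C7 joins the silicon-bearing nitrogen to the carbon with the two methyl groups, and N2-C8 joins the bare end nitrogen to the methylene carbon. No bond breaks outright. N4-N6 drops to a single bond, and C7-C8 drops to a single bond. The product has a ring of five atoms, three nitrogens and two carbons, with a double bond between N6 and N2, and the formal charges of the azide are gone. N4 has three neighbours in the product: silicon, N6 and C7. C7 has four, none of them hydrogen: N4, C8 and the two methyl carbons.

A reaction energy is the difference between the separate, relaxed molecules of the two sides; electronic energies in the gas phase are used throughout; the geometries come from B3LYP-D3(BJ)/def2-SVP and stay the same at both levels. The reaction energy of this step is -20.4 kcal/mol at B3LYP-D3(BJ)/def2-SVP, -13.5 kcal/mol at B3LYP-D3(BJ)/def2-TZVP: a shift of +6.9 kcal/mol. Over 636 counted steps of this class, the median shift is +6.8 kcal/mol, with eight of ten between +6.1 kcal/mol and +8.1 kcal/mol; this step is among those counted and lies inside that span. With a further step of this class in hand, add 6.8 kcal/mol to the value at B3LYP-D3(BJ)/def2-SVP, and the result estimates that step's reaction energy at B3LYP-D3(BJ)/def2-TZVP; 1.3 kcal/mol is the margin (how far that span reaches from its median); the margin is on the shift between the two levels alone, not on how accurate either level is. Applied to this step, the rule turns -20.4 kcal/mol into -13.6 kcal/mol (plus 6.8 kcal/mol); the calculation at B3LYP-D3(BJ)/def2-TZVP has -13.5 kcal/mol; the difference, 0.1 kcal/mol, is inside the margin. With the geometries unchanged, a better level, ωB97M-V/def2-TZVP, gives this step a reaction energy of -23.3 kcal/mol.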